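Which bonds have to be made and broken in `C[C@H:9]1[CH:6]=[C:3](c2cc(F)cc(F)c2)[CH2:7][C:2](=O)[O:8]1>>C/[CH:9]=[CH:6]\[C:3](c1cc(F)cc(F)c1)=[CH2:7].O=[C:2]=[O:8]`?

As drawn, from left to right, this step is a retro-hetero-Diels-Alder loss of carbon dioxide from a 3,6-dihydro-2-pyranone to a diene.

Two bonds break, C7-C2 and C9-O8. No two atoms that stand apart in the reactant end up bonded to each other. Four bonds between atoms that stay joined change their drawn order: C7-C3 rises to a double bond, C6-C9 rises to a double bond, O8-C2 rises to a double bond, and C3-C6 drops to a single bond.

What is the molecule on the left? The reactant `C[C@H:9]1[CH:6]=[C:3](c2cc(F)cc(F)c2)[CH2:7][C:2](=O)[O:8]1` is a six-membered ring with one oxygen among its ring atoms. C2 is a carbonyl carbon, bonded to C7 and to the ring oxygen O8. O8 links on to C9, C9 to C6, and C6 is double-bonded to C3, which closes the ring through C7.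

What stands on the right? There are two molecules. The diene `[CH2:7]=[C:3](/[CH:6]=[CH:9]\C)c1cc(F)cc(F)c1` is an open chain running from C7 through C3 and C6 to C9. The drawing places its methyl group cis to C3 across C6-C9. Carbon dioxide `O=[C:2]=[O:8]` holds C2, O8 and the carbonyl oxygen of the reactant.

What sits at the reacting atoms? C9 carries the methyl group and one hydrogen, and the reactant is drawn with a defined configuration there. C6 carries one hydrogen and C7 two. C3 carries a phenyl ring with two fluorine atoms, each meta to the point of attachment.

By reaction energy is meant the difference between the separate, relaxed molecules of the two sides; the geometries come from B3LYP-D3(BJ)/def2-SVP and stay the same at both levels; electronic energies in the gas phase are used throughout.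

This step's reaction energy reads 6.5 kcal/mol at B3LYP-D3(BJ)/def2-SVP and 0.1 kcal/mol at B3LYP-D3(BJ)/def2-TZVP; that is a shift of -6.4 kcal/mol.

Within the class, over 492 counted steps, the same change of level shifts the reaction energy by -6.4 kcal/mol in the median, by -7.1 kcal/mol to -5.9 kcal/mol in eight of ten; this step, one of those counted, lies inside that span.

For a further step of this class, its reaction energy at B3LYP-D3(BJ)/def2-SVP less 6.4 kcal/mol stands for the one at B3LYP-D3(BJ)/def2-TZVP; 0.7 kcal/mol is the margin, as far as that span reaches from the median; it is the shift's spread that the margin measures: how near either level comes to the true value is another matter.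

On this step 6.5 kcal/mol less 6.4 kcal/mol gives 0.1 kcal/mol, which is the value computed at B3LYP-D3(BJ)/def2-TZVP to the tenth.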